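Begin with the groups that flank the moving bond, and take the first structure, `c1c2[c:8]([c:7]([c:1](c1)[O:3]C)-[n:4]1[n:6]cc(C(N/C(=N\[H])N)=O)[c:5]1[CH:2]1CC1)ccc(=O)[nH]2`, compound P. A pyrazole ring hangs through N4-C7 on the benzene ring of a fused quinolinone. Of the four atoms beside the axis of compound P, N6 is bare, C5 bears a branched alkyl carbon, C1 bears a methoxy group and C8 belongs to a fused ring. That branched carbon on C5 belongs to a cyclopropyl ring, and the fused ring at C8 is the pyridone half of the quinolinone. Now take the second structure, `[c:9]1(-[c:11]2[c:16](ccc(OC)[cH:15]2)OC)[n:10]c2sc(C)cn2[c:12]1C1[C:13](=C(NC(=C1C(OCC)=O)C)C)C(=O)OCC`, compound Q. Here an imidazole ring, fused to a methyl-bearing thiazole, joins a benzene ring through C9-C11. Next to the axis of compound Q, C16 bears a methoxy group, C15 bears a hydrogen, C12 bears a branched alkyl carbon and N10 is bare. The branched carbon on C12 is a ring member of a dihydropyridine, and the benzene ring carries a further methoxy group para to C16.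

What do the pair share? In each the step is a turn around the bond that joins two aromatic rings, by way of the flat form. Each axis also has a azole ring on the one side and a benzene ring with a methoxy group on the other, and the groups on the azole side read alike; the difference at the axis lies at C8 against C15. OrbMol v2 (a neural network potential) supplied geometries and energies.

What meets what as compound P turns? In the flat form of compound P C5 lines up with C1, and N6 with C8. The angle between the two ring planes of compound P reads 9° at the transition state, against about 65° before the turn and about 80° after the turn. Find H2 on the cyclopropyl carbon and O3 in the methoxy group on C1. At the transition state, where C5 of compound P meets C1, H2···O3 is down to 2.34 Å. Now for the energies. Numbers mean gas-phase electronic energy, counted from the starting form. The turn of this molecule passes through a saddle point 25.9 kcal/mol above the start for compound P. Each barrier comes from one starting conformer only. The end of compound P lies at 0.7 kcal/mol against the start, which counts as level. The potential imitates ωB97M-V/def2-TZVPD.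

And compound Q? Going through the plane brings C12 of compound Q past C15 and N10 past C16. The twist about C9-C11 of compound Q moves from about 85° through 1° at the saddle point to about 85°. Find C13 in the dihydropyridine ring, beside C12, and H15 on C15. Where C12 of compound Q passes C15, the nearest approach is C13···H15 at 2.42 Å. The energy profile of this turn gives an 11.8 kcal/mol barrier for compound Q. Each molecule has one computed saddle point here, and more may exist. The end of compound Q lies at 0.5 kcal/mol against the start, which counts as level. What separates the pair in numbers? The barrier of compound P is 14.1 kcal/mol higher than that of compound Q. Read the rest of the drawings as well: compound P carries an acylguanidine on its pyrazole ring, and compound Q carries ethyl esters and methyl groups on its dihydropyridine ring. The molecules differ in more than the groups beside the axis.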